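How high is the barrier when a secondary amide on a heteroaromatic ring turns about the bond between its carbonyl carbon and its nitrogen? The origin of the energies and structures is OrbMol v2, which is a neural network potential. The answer begins with the drawings, read atom by atom.

The first is `CCc1ncccc1Oc1cc(Sc2ccccn2)cn[c:2]1[NH:6][C:3]([CH3:4])=[O:5]`, molecule A. Its amide is an acetyl group: C3 carries the methyl carbon C4 and the carbonyl oxygen O5, and it is bonded to N6, which holds H6 and the ring carbon C2. That carbon belongs to a pyridine ring and stands beside the ring nitrogen. The ring carbon on its other side carries an oxygen bridge to a second pyridine ring with an ethyl group, and further round the ring a sulfur atom links a third pyridine ring.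

The second is `COc1ccc(C)c2c1n[c:7]([NH:8][C:14](=[O:11])[C:12]1=[C:9](C)OCC[O:15]1)[s:13]2`, molecule B. Here C14 carries O11 and is bonded to N8, which holds H8 and C7. C7 lies in the thiazole part of a benzothiazole, between a ring nitrogen and the sulfur S13, and the benzene part bears a methoxy group and a methyl group. On its other side C14 is bonded to C12, an alkene carbon in a ring with two oxygen atoms; C12 is bonded to the ring oxygen O15 and doubly bonded to C9, which bears a methyl group.

Each shows a rotation about the bond from carbon to nitrogen in an N-aryl amide. At the moving part the two drawings share a carbonyl carbon, a nitrogen with one hydrogen, and a ring carbon beside a ring nitrogen. They part beyond the carbonyl carbon: molecule A ends there in a methyl group, whereas molecule B ends in a ring that places O15 on the atom next to C14.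

Counting starts at the starting minimum, with gas-phase electronic energy. The computation returns a 12.7 kcal/mol barrier for molecule A and a barrier of 8.0 kcal/mol for the way back of molecule A. A single starting conformer stands behind each barrier. The second minimum of molecule A sits 4.7 kcal/mol above the first. H6 and C2 of molecule A trade places: H6 is on the side of O5 in the form it leaves, C2 in the form it reaches. The torsion angle O5-C3-N6-H6 of molecule A goes from about 5° in the form it leaves to 78° in the transition state and to about 165° in the form it reaches. The torsion angle O5-C3-N6-C2 of molecule A goes from about 180° in the form it leaves to -59° at the transition state and to about 0° in the form it reaches. At the saddle point H6 and C2 of molecule A straddle the carbonyl plane and lean toward O5. C3-N6 of molecule A is 1.39 Å in the form it leaves, 1.46 Å in the transition state and 1.39 Å in the form it reaches. The sum of the three bond angles at N6 of molecule A moves from 360° through about 345° at the saddle point to 359°. At the transition state C3-O5 of molecule A comes to 1.20 Å; it is 1.21 Å in the form it leaves and 1.20 Å in the form it reaches. C3-C4 of molecule A goes from 1.50 Å in the form it leaves to 1.50 Å in the transition state and to 1.51 Å in the form it reaches. A turn about C2-N6 of molecule A comes with the motion.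

The second profile holds a saddle point 18.1 kcal/mol above the start for molecule B and a barrier of 9.1 kcal/mol for the way back of molecule B. The second minimum of molecule B sits 9.0 kcal/mol above the first. The side of O11 of molecule B is held by C7 in the form it leaves and by H8 in the form it reaches. In the form it leaves the dihedral angle O11-C14-N8-H8 of molecule B is about 180°, at the transition state 111°, in the form it reaches about 10°. The torsion angle O11-C14-N8-C7 of molecule B reads -115° at the saddle, against about 0° in the form it leaves and about -155° in the form it reaches. At the transition state both groups on N8 of molecule B lean away from O11, one on each face of the carbonyl plane. C14-N8 of molecule B reads 1.45 Å at the saddle, against 1.37 Å in the form it leaves and 1.38 Å in the form it reaches. At the saddle point the total of the bond angles around N8 of molecule B comes to about 345°; it is 360° in the form it leaves and 359° in the form it reaches. At the transition state C14-C12 of molecule B comes to 1.47 Å; it is 1.47 Å in the form it leaves and 1.49 Å in the form it reaches. The distance H8···O15 of molecule B moves from 2.1 Å through 2.7 Å in the transition state to 3.7 Å. The group joined through C14-C12 of molecule B turns as well. The tilt about C14-C12, counted from flat, of molecule B moves from about 5° through about 5° in the transition structure to about 40°. In the form it leaves the twist about C7-N8 (zero when flat) of molecule B is about 0°, at the transition state about 35°, in the form it reaches about 20°.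

Molecule A passes over a barrier 5.4 kcal/mol lower than that of molecule B. That figure pairs an acetyl amide on a pyridine ring with a ring-bearing amide on a benzothiazole. These molecules differ in more than the groups next to the axis. Every energy and distance here has one origin. OrbMol v2 approximates ωB97M-V/def2-TZVPD. The path for each molecule runs from minimum through saddle point to minimum. Each molecule has one computed transition state here, and others may exist.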